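Bonds to make in `N#CC[N:7]=[N+:6]=[N-:4].COc1cccc(C[C:3]#[CH:8])c1>>COc1cccc(C[c:3]2[n:4][n:6][n:7](CC#N)[cH:8]2)c1`: N7-C8 and N4-C3, both in the same step. No bond breaks as drawn. Reading the left side: N7 carries the cyanomethyl group, N6 is the middle azide nitrogen with a formal plus charge, and N4 is the end nitrogen with a formal minus charge. In the alkyne, C8 is the terminal carbon with its hydrogen. C3 is the inner carbon, joined through a methylene group to a benzene ring that has a methoxy group in the meta position.

Now the right side. N4, N6, N7, C8 and C3 form a five-membered ring, with N4 bonded to C3 and N7 bonded to C8. The cyanomethyl group stays on N7, the methylene arm stays on C3, and C8 keeps its hydrogen. N6-N4 begins as a bond of the azide chain and stands in the ring on the right. C8-C3 begins as the triple bond and stands in that ring as well. The cyano group, the methoxy group and the benzene ring hold no labelled atom.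

The step drawn here, read from left to right, is a 1,3-dipolar cycloaddition of an azide to an alkyne.

Note to self on the setup: the saddle point and the minima on both sides were optimised at B3LYP-D3(BJ)/def2-SVP, and every other level here is a single point on those geometries. Open questions: how high is the barrier at the geometry's own level, and which way does it shift at each of the other three levels? By how much? What happens to the reaction energy across the same levels?

Unless something else is named, barriers are counted from the separated molecules and given in electronic energy, in the gas phase, at B3LYP-D3(BJ)/def2-SVP.

Shifts come first. Two of the levels share one functional and differ in basis set, and I take those two as a pair. From B3LYP-D3(BJ)/def2-SVP to M06-2X/6-311+G(d,p)//B3LYP-D3(BJ)/def2-SVP the barrier, counted from the separated molecules, rises by 5.6 kcal/mol; both barriers are in electronic energy in the gas phase. With the other basis set of the pair, from B3LYP-D3(BJ)/def2-SVP to M06-2X/def2-TZVP//B3LYP-D3(BJ)/def2-SVP the barrier, counted from the separated molecules, rises by 8.5 kcal/mol; both barriers are in electronic energy in the gas phase. The third level keeps the basis set of the geometry's level and has another functional. For that one, from B3LYP-D3(BJ)/def2-SVP to ωB97X-D/def2-SVP//B3LYP-D3(BJ)/def2-SVP the barrier, counted from the separated molecules, rises by 4.1 kcal/mol; both barriers are in electronic energy in the gas phase.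

Now the barriers themselves, starting from the geometry's own level and keeping the same order. The calculation gives the step a barrier of 13.6 kcal/mol above the separated molecules, in electronic energy at B3LYP-D3(BJ)/def2-SVP in the gas phase. The first single point has a barrier of 19.2 kcal/mol above the separated molecules, in electronic energy at M06-2X/6-311+G(d,p)//B3LYP-D3(BJ)/def2-SVP in the gas phase. Its partner in the pair has a barrier of 22.1 kcal/mol above the separated molecules, in electronic energy at M06-2X/def2-TZVP//B3LYP-D3(BJ)/def2-SVP in the gas phase. The third single point has a barrier of 17.7 kcal/mol above the separated molecules, in electronic energy at ωB97X-D/def2-SVP//B3LYP-D3(BJ)/def2-SVP in the gas phase.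

Then the two ends of the path, in the same order of levels. For the geometry's own level, the step has a reaction energy that comes to -75.6 kcal/mol between the separate, relaxed molecules of the two sides, in electronic energy at B3LYP-D3(BJ)/def2-SVP in the gas phase. The first single point puts down a reaction energy that comes to -74.1 kcal/mol between the separate, relaxed molecules of the two sides, in electronic energy at M06-2X/6-311+G(d,p)//B3LYP-D3(BJ)/def2-SVP in the gas phase. Its partner has a reaction energy that comes to -71.0 kcal/mol between the separate, relaxed molecules of the two sides, in electronic energy at M06-2X/def2-TZVP//B3LYP-D3(BJ)/def2-SVP in the gas phase. The third single point has a reaction energy that comes to -82.2 kcal/mol between the separate, relaxed molecules of the two sides, in electronic energy at ωB97X-D/def2-SVP//B3LYP-D3(BJ)/def2-SVP in the gas phase.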